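Of the bonds to make and break in `C[C:4]1(C)[O:7][CH:6]=[C:3]1C1CC1>>C[C:4](C)=[C:3](C1CC1)[CH:6]=[O:7]`, O7-C4 breaks and none forms between atoms that were apart. The step drawn here, read from left to right, is a four-electron ring opening of a 2H-oxete. The reactant `C[C:4]1(C)[O:7][CH:6]=[C:3]1C1CC1` is a four-membered ring of O7, C6, C3 and C4. C4 carries two methyl groups, C6 carries one hydrogen, and C3 carries a cyclopropyl group. With O7-C4 gone, O7 stays bound to C6 alone. O7-C6 rises to a double bond, C6-C3 drops to a single bond, and C3-C4 rises to a double bond. The product `C[C:4](C)=[C:3]([CH:6]=[O:7])C1CC1` is an unsaturated aldehyde with C6 as the aldehyde carbon. Its aldehyde group stands on C3, one end of the new alkene, and C4 is the other end.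

Barriers are told in electronic energy, at B3LYP-D3(BJ)/def2-SVP; a solvent model enters by single points alone, on the geometries optimised in the gas phase; every barrier is taken from the reactant at its lowest located minimum. In the gas phase this step's barrier is 25.6 kcal/mol; in a conductor-like polarizable continuum model of acetonitrile it is 23.5 kcal/mol: the change of medium shifts the barrier by -2.1 kcal/mol. With 318 steps of this class counted, a median shift of -1.7 kcal/mol is found, and a span of -2.4 kcal/mol to -0.8 kcal/mol for eight of ten; this step is one of the counted; it lies within that span. For a further step that belongs to this class, take 1.7 kcal/mol off the value in the gas phase, and the result estimates that step's barrier in the conductor-like model of acetonitrile; that estimate has a margin of 0.9 kcal/mol, the farthest that the span runs from its median; the margin speaks of the shift alone and leaves open whether the continuum model is right; more than half of the median shift is margin here (0.9 kcal/mol of 1.7 kcal/mol): the direction carries to a further step, the size much less so. This step's barrier by the rule is 25.6 kcal/mol less 1.7 kcal/mol, which is 23.9 kcal/mol, while the conductor-like model of acetonitrile gives 23.5 kcal/mol; the two lie 0.4 kcal/mol apart, inside the margin; without the 1.7 kcal/mol of the rule the gap is 2.1 kcal/mol.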